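`C[C@H:7](c1cccc(F)c1)/[CH:3]=[CH:8]\[CH:5]=[CH2:6]`

Two bonds to hydrogen carry this step: H7-C7 breaks and H7-C6 forms. The starting material is `C=C/C=C\[C@H](C)c1cccc(F)c1`, written with labels as `C[C@H:7](c1cccc(F)c1)/[CH:3]=[CH:8]\[CH:5]=[CH2:6]`. C7 holds a methyl group, the fluorophenyl ring, H7 and the chain that runs through C3, C8 and C5 to the methylene end C6. H7 leaves one end of that chain and lands on the other. Along the chain the drawn double bonds move over. C7-C3 rises to a double bond and C3-C8 drops to a single bond. C8-C5 rises to a double bond and C5-C6 drops to a single bond. The product is `C/C=C\C=C(\C)c1cccc(F)c1`.

How high is the climb, and how does the number depend on the kind of energy that is quoted and on the point from which it is counted?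

A convention comes ahead of any number: unless something else is named, an energy here is an electronic energy at ωB97M-V/def2-TZVP on geometries from B3LYP-D3(BJ)/def2-SVP in the gas phase, and a barrier is counted from the reactant at its lowest located minimum. On those terms the calculation finds a barrier of 37.6 kcal/mol in electronic energy above the reactant at its lowest located minimum at ωB97M-V/def2-TZVP//B3LYP-D3(BJ)/def2-SVP in the gas phase.

What happens as the kind of energy is changed? Zero-point energy is the vibrational energy that a molecule keeps even at absolute zero. With that term included, the saddle point stands at a barrier of 34.2 kcal/mol in electronic energy with zero-point energy above the reactant at its lowest located minimum at ωB97M-V/def2-TZVP//B3LYP-D3(BJ)/def2-SVP in the gas phase. For the thermal terms, going from electronic energy to enthalpy at B3LYP-D3(BJ)/def2-SVP in the gas phase lowers the barrier, counted from the reactant at its lowest located minimum, by 3.9 kcal/mol. The computed free energy comes as a barrier of 35.7 kcal/mol in free energy (harmonic, 1 atm) above the reactant at its lowest located minimum at ωB97M-V/def2-TZVP//B3LYP-D3(BJ)/def2-SVP in the gas phase. Does the treatment of the low modes matter? With them handled the other way, the result is a barrier of 35.1 kcal/mol in free energy (low modes after Grimme, 1 atm) above the reactant at its lowest located minimum at ωB97M-V/def2-TZVP//B3LYP-D3(BJ)/def2-SVP in the gas phase.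

From where is the count taken? The path from the saddle point back toward the starting material ends in a minimum of its own, and from there the molecule faces a barrier of 35.8 kcal/mol in electronic energy above the minimum at the reactant end of the path at ωB97M-V/def2-TZVP//B3LYP-D3(BJ)/def2-SVP in the gas phase.

What does the standard state do to the free energy of this one-molecule step? The computed value is a barrier of 35.7 kcal/mol in free energy (harmonic, 1 M) above the reactant at its lowest located minimum at ωB97M-V/def2-TZVP//B3LYP-D3(BJ)/def2-SVP in the gas phase.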